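What sits at the reacting atoms of these two molecules? One of them is `C/[N+:6]([CH2-:9])=[CH:4]/C#N`. There N6 carries a methyl group and a positive formal charge, and C9 is a methylene end with a negative formal charge. C4, joined to N6 by a double bond, bears one hydrogen and a cyano group. The other is `CO[CH:3]=[CH2:7]`. Here C3 bears one hydrogen and a methoxy group, attached through its oxygen, and C7 is the terminal methylene of the double bond. The whole step, with its labels, is `C/[N+:6]([CH2-:9])=[CH:4]/C#N.CO[CH:3]=[CH2:7]>>CO[C@H:3]1[C@@H:4](C#N)[N:6](C)[CH2:9][CH2:7]1`. The step drawn here, read from left to right, is a 1,3-dipolar cycloaddition of an azomethine ylide to an alkene.

Which atom meets which? Read the labels across the arrow. C4, the carbon with the cyano group, is bonded to C3, the carbon with the methoxy group, and this C4-C3 bond is new. The two methylene ends meet as well: C9-C7 forms in the same step. Two bonds form, then, and each joins a carbon of one molecule to a carbon of the other. What becomes of the double bond in the methoxy-bearing molecule? C3-C7 drops to a single bond. And the double bond between N6 and C4? It is drawn as a single bond on the right of the arrow, and both formal charges are gone. What is new in the product, `CO[C@@H:3]1[CH2:7][CH2:9][N:6](C)[C@@H:4]1C#N`? It has a saturated five-membered ring that contains one nitrogen. C3 now bears its methoxy group and C4 its cyano group, each beside one hydrogen and each drawn with a defined configuration. C7 and C9 are ring methylene groups, and N6 is a neutral ring nitrogen with its methyl group.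

Gas phase, electronic energies, barriers from the complex of the two partners; the geometries come from B3LYP-D3(BJ)/def2-SVP. The path computed for this step runs through the exo saddle point. The two molecules first bind to a complex that lies 0.6 kcal/mol below them at B3LYP/def2-SVP; from the separated molecules the saddle point stands at 10.1 kcal/mol: the barriers here count from the complex, where the climb starts. Keep basis-set superposition in mind: with a double-zeta basis, partners that sit close use each other's basis functions, so the complex and the saddle point both come out a few kcal/mol too low relative to the separated molecules. Between B3LYP/def2-SVP and B3LYP-D3(BJ)/def2-SVP this step's barrier moves by -2.8 kcal/mol: from 10.7 kcal/mol to 7.9 kcal/mol. In its class, 308 steps computed alike, the same change comes to -2.1 kcal/mol in the median and to between -3.2 kcal/mol and -1.3 kcal/mol in eight of ten: this step lies inside that span. In eight of ten or more of these steps the class's median, added to the barrier at B3LYP/def2-SVP, gave the barrier at B3LYP-D3(BJ)/def2-SVP to within 1.1 kcal/mol: on a next step of the class computed alike allow for that much. For this step too the sum came within the allowance: 8.6 kcal/mol, 0.7 kcal/mol from its barrier at B3LYP-D3(BJ)/def2-SVP; with nothing added the two barriers lie 2.8 kcal/mol apart; this step is itself among the 308 steps counted.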